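`C[C:8](=[CH2:3])[CH2:4][O:9][S@@:7](=O)Cc1ccccc1`

A: Start with what hangs on the reacting atoms. S7 carries a doubly bound oxygen, a benzyl group and O9, and O9 is joined to the methylene carbon C4. C4 is bonded to C8, which bears a methyl group and is double-bonded to the terminal methylene C3. The reaction as drawn is `C[C:8](=[CH2:3])[CH2:4][O:9][S@@:7](=O)Cc1ccccc1>>C[C:8]([CH2:3][S:7](=O)(Cc1ccccc1)=[O:9])=[CH2:4]`.

B: What must change between the two sides?

A: C3-S7 forms and C4-O9 breaks. C3-C8 drops to a single bond, C8-C4 rises to a double bond, and O9-S7 rises to a double bond, which leaves S7 with two doubly bound oxygens in the product. As drawn, from left to right, this step is a [2,3] rearrangement of an allyl sulfinate to an allyl sulfone.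

B: Where do the structures come from?

A: The saddle point and the minima on both sides were optimised at B3LYP-D3(BJ)/def2-SVP. At that saddle point the reacting atoms C3, C8, C4, O9 and S7 form a ring of five atoms. Every other level is a single point on those structures.

B: Then the questions are open. How high is the barrier for this step, and how far does that number differ from level to level? What does the reaction energy read at each level?

A: Begin with the level of the optimisation. The level is B3LYP-D3(BJ)/def2-SVP in the gas phase, the energies are given in electronic energy and a barrier is counted from the reactant at its lowest located minimum, unless something else is named. The step has a 35.5 kcal/mol barrier at B3LYP-D3(BJ)/def2-SVP in the gas phase, in electronic energy, above the reactant at its lowest located minimum. Between its two ends the calculation puts a reaction energy of 3.1 kcal/mol at B3LYP-D3(BJ)/def2-SVP in the gas phase, in electronic energy, between the reactant and the product, each at its lowest located minimum.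

B: Now change only the basis set.

A: That change brings a 33.3 kcal/mol barrier at B3LYP-D3(BJ)/6-31G(d)//B3LYP-D3(BJ)/def2-SVP in the gas phase, in electronic energy, above the reactant at its lowest located minimum. In electronic energy in the gas phase, the change from B3LYP-D3(BJ)/def2-SVP to B3LYP-D3(BJ)/6-31G(d)//B3LYP-D3(BJ)/def2-SVP lowers the barrier, counted from the reactant at its lowest located minimum, by 2.2 kcal/mol. The two ends stand at a reaction energy of -0.6 kcal/mol at B3LYP-D3(BJ)/6-31G(d)//B3LYP-D3(BJ)/def2-SVP in the gas phase, in electronic energy, between the reactant and the product, each at its lowest located minimum.

B: Keep that basis set and take another functional.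

A: This pairing gives the step a 43.4 kcal/mol barrier at M06-2X/6-31G(d)//B3LYP-D3(BJ)/def2-SVP in the gas phase, in electronic energy, above the reactant at its lowest located minimum. In electronic energy in the gas phase, the change from B3LYP-D3(BJ)/def2-SVP to M06-2X/6-31G(d)//B3LYP-D3(BJ)/def2-SVP raises the barrier, counted from the reactant at its lowest located minimum, by 7.9 kcal/mol. For the two minima it gives a reaction energy of 1.2 kcal/mol at M06-2X/6-31G(d)//B3LYP-D3(BJ)/def2-SVP in the gas phase, in electronic energy, between the reactant and the product, each at its lowest located minimum.

B: Back to the basis set of the optimisation, with a third functional?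

A: That combination yields a 42.4 kcal/mol barrier at ωB97X-D/def2-SVP//B3LYP-D3(BJ)/def2-SVP in the gas phase, in electronic energy, above the reactant at its lowest located minimum. In electronic energy in the gas phase, the change from B3LYP-D3(BJ)/def2-SVP to ωB97X-D/def2-SVP//B3LYP-D3(BJ)/def2-SVP raises the barrier, counted from the reactant at its lowest located minimum, by 6.9 kcal/mol. The two ends come to a reaction energy of 1.4 kcal/mol at ωB97X-D/def2-SVP//B3LYP-D3(BJ)/def2-SVP in the gas phase, in electronic energy, between the reactant and the product, each at its lowest located minimum.

B: And the last level, where functional and basis set both differ from those of the optimisation?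

A: The step carries a 36.8 kcal/mol barrier at ωB97M-V/def2-TZVP//B3LYP-D3(BJ)/def2-SVP in the gas phase, in electronic energy, above the reactant at its lowest located minimum. Its two ends are separated by a reaction energy of -10.8 kcal/mol at ωB97M-V/def2-TZVP//B3LYP-D3(BJ)/def2-SVP in the gas phase, in electronic energy, between the reactant and the product, each at its lowest located minimum. In electronic energy in the gas phase, the change from B3LYP-D3(BJ)/def2-SVP to ωB97M-V/def2-TZVP//B3LYP-D3(BJ)/def2-SVP raises the barrier, counted from the reactant at its lowest located minimum, by 1.3 kcal/mol.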